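`C[C@@H:3]1[C:6](=O)[CH:1]=[C:5]1c1c(F)c(F)c(F)c(F)c1F>>C/[CH:3]=[C:5](/c1c(F)c(F)c(F)c(F)c1F)[CH:1]=[C:6]=O`

`COc1cccc([C:5]2=[CH:1][C:6](=O)[C@@H:3]2C)c1>>COc1cccc(/[C:5]([CH:1]=[C:6]=O)=[CH:3]/C)c1`

The two reactions drawn here belong to one class: read from left to right, each is an electrocyclic ring opening of a cyclobutenone to a vinylketene.

The core stays the same in the pentafluorophenyl member and the 3-methoxyphenyl member: each reactant is a four-membered carbocycle holding one ketone, one carbon-carbon double bond and one ring carbon with a methyl group. By the labels, C6 is the carbonyl carbon, and it is bound to C1 and C3. C1 carries one hydrogen and is double-bonded to C5. C3 is a stereocentre with the methyl group and one hydrogen, and it is bound to C5. C5 carries the aryl ring.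

One bond breaks, the ring bond C6-C3, and no bond forms between atoms that were unbound. In the same step, C1-C5 drops to a single bond, C5-C3 rises to a double bond, and C6-C1 rises to a double bond.

The one group that is changed is the aryl ring on C5. C5 is neither end of the breaking bond; it stands next to C3, which is one end. In the pentafluorophenyl member, fluorine occupies all five open positions of that ring. In the 3-methoxyphenyl member, the ring has one methoxy group, two ring bonds away from the carbon bound to C5, and four hydrogens.

Each product is an open chain running C3, C5, C1, C6, with the methyl group on C3, the aryl ring on C5, and the oxygen on C6, which is the ketene carbon.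

Both members' barriers are counted from the reactant at its lowest located minimum; both media use one set of geometries, optimised in the gas phase; a gap is called only where it is larger than 1.0 kcal/mol; the kind of energy and the level stay the same throughout: electronic energy, at B3LYP-D3(BJ)/def2-SVP.

The barriers in the gas phase are 30.7 kcal/mol for the pentafluorophenyl member and 28.9 kcal/mol for the 3-methoxyphenyl member: the 3-methoxyphenyl member has the lower barrier, by 1.8 kcal/mol.

In a conductor-like polarizable continuum model of toluene, the pentafluorophenyl member has a barrier of 31.7 kcal/mol and the 3-methoxyphenyl member one of 30.0 kcal/mol, a gap of 1.7 kcal/mol with the 3-methoxyphenyl member as the lower.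

Between the gas phase and the conductor-like model of toluene the two barriers move by +1.0 kcal/mol (the pentafluorophenyl member) and +1.1 kcal/mol (the 3-methoxyphenyl member); the gap, the 3-methoxyphenyl member's barrier less the pentafluorophenyl member's, goes from -1.8 kcal/mol to -1.7 kcal/mol: a move of 0.1 kcal/mol.

With 350 pairs of 307 reactions of this class counted, a barrier's move has a median size of 0.8 kcal/mol, a gap's move one of 0.2 kcal/mol, and eight of ten gaps move by no more than 0.4 kcal/mol; 237 of the pairs have a gap that is called in the gas phase: in the conductor-like model of toluene the order is kept in 224 of these, turned round in none and too close to call in 13; the count takes in this pair too.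

When a further pair of the class is taken up, the gap in the gas phase carries over to the conductor-like model of toluene as it is, within 0.4 kcal/mol in eight cases of ten; the barriers themselves move at least twice as far: 0.8 kcal/mol in the median against 0.2 kcal/mol; what is counted is what the change of medium does to a pair's gap, not the error of the continuum model.

This pair's own move of the gap, 0.1 kcal/mol, lies within the 0.4 kcal/mol that covers eight cases of ten; and the order stands: the lower barrier is the 3-methoxyphenyl member's in the gas phase and in the conductor-like model of toluene.

How often such an estimate holds was counted on some computed cases of the class; for further cases it may hold less often.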